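Which bonds change when this gold complex of a propargyl amide turns into a vinyl gold oxazoline? Read them off the drawing: `[Au+:2]<-1(<-[C:5](CN[C:6](=[O:1])c2cn(nn2)Cc2ccc(cc2)OC)#[CH:4]1)<-[C:3]1N(C=CN1c1c(cccc1C(C)C)C(C)C)c1c(C(C)C)cccc1C(C)C>>[Au:2](<-[C:3]1N(c2c(cccc2C(C)C)C(C)C)C=CN1c1c(C(C)C)cccc1C(C)C)/[CH:4]=[C:5]1\C[NH+]=[C:6]([O:1]1)c1cn(Cc2ccc(OC)cc2)nn1`. As drawn, C5-O1 forms, and Au2-C5 breaks. The step is the closure of a five-membered ring by an amide oxygen on a gold-bound alkyne. In the starting complex Au2 holds a bis(diisopropylphenyl) imidazolylidene carbene. The origin of the energies and structures is OrbMol v2, which is a neural network potential. The whole is a singly charged cation, treated without a counterion. Beside the carbene, the metal holds the alkyne C4-C5 side-on, and a methylene group ties C5 to the amide nitrogen, whose carbonyl C6-O1 carries a triazole ring with a methoxybenzyl group. In the end structure, C5 sits in a ring with O1, C6, the nitrogen and the methylene carbon, and C4 stays on gold as a vinyl carbon.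

The forecaster was given the structures, the type of step, the method and a remark on the start, and no number. The forecaster took the carbene as a strong donor that held Au2 firmly, its flanking aryl groups shielding the metal yet sitting well away from the forming bond. It pictured O1 reaching for the internal C5 while Au2 slid toward the terminal C4, and it judged the ring closure cheap in strain, with the amide nitrogen feeding electrons to that oxygen. The triazole on C6 seemed mildly electron-withdrawing, which weakened the oxygen a little and raised the barrier somewhat, though the new ring's nitrogen-hydrogen group might lean toward a triazole nitrogen and help the product. The gas-phase cation had nothing around it to pay for charge movement, but the forecaster judged the cost small, as charge only shifted from the metal to a delocalised ring. It judged that trading a pi bond and a side-on hold for a strong carbon-oxygen bond and a metal-carbon sigma bond was clearly downhill. The forecaster then reasoned that an exothermic step with a low barrier pointed to an early-to-middle saddle point, with the metal's slippage stretching its bond to C5.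

Take the geometry first. How far along is the new bond? C5-O1 is 1.93 Å at the transition state and 1.47 Å in the product form. The forecast of 2.03 Å for C5-O1 at the transition state was 0.10 Å too long. And what happens to the bond that breaks? Au2-C5 is 2.69 Å at the saddle, against 2.27 Å in the reactant form and 2.91 Å in the product form. On Au2-C5 in the transition structure the forecaster gave 2.55 Å, which is 0.14 Å too short. Now follow the carbon that stays on the metal. Au2-C4 moves from 2.21 Å in the reactant form to 2.09 Å at the saddle and to 2.04 Å in the product form. The old triple bond and the old carbonyl move as well. C4-C5 is 1.22 Å in the reactant form, 1.26 Å at the saddle point and 1.31 Å in the product form. O1-C6 moves from 1.22 Å through 1.25 Å in the transition structure to 1.29 Å. The angles finish the picture. The angle Au2-C4-C5 is 77° in the reactant form, 104° at the transition state and 119° in the product form. The angle C3-Au2-C4 goes from 168° in the transition structure to 173° in the product form. OrbMol v2 approximates ωB97M-V/def2-TZVPD, and a small network trained at that level on similar steps corrected the electronic energies. Now turn to the energies. Counting starts at the first minimum, in gas-phase electronic energy, unless noted. The step costs a climb of 14.3 kcal/mol in electronic energy to the saddle point. The path began from a single initial conformer. On the barrier in electronic energy the forecaster gave 10.0 kcal/mol, which is 4.3 kcal/mol too low. Does the step run downhill? The end lies 1.3 kcal/mol below the start in electronic energy. The forecast of -15.0 kcal/mol for end minus start in electronic energy was 13.7 kcal/mol too low. The end faces a barrier that comes to 15.6 kcal/mol in electronic energy for the way back. The same saddle point presents a barrier that comes to 15.4 kcal/mol in free energy (298 K, one atmosphere, low modes after Grimme). The correction enters the electronic energy only, and the thermal terms are the potential's own. In free energy at 298 K the end lies at -1.7 kcal/mol against the start.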